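Student: In `[H]/[N:3]=[C:1](\C)C(C)(C)[C:2](O)([OH:6])[CH3:9]>>CC(C)([C:1](C)([NH2:3])[CH3:9])[C:2](O)=[O:6]`, which bonds change, how far has each come at the saddle point, and how high is the barrier?

Tutor: Let us begin with what the drawing of the reactant, `[H]/[N:3]=[C:1](\C)C(C)(C)[C:2](O)([OH:6])[CH3:9]`, tells us. C1 is the carbon of an imine: it is doubly bonded to N3, which bears one hydrogen, and it carries a methyl group. C2 carries two hydroxyl groups and the methyl carbon C9. One of these hydroxyl groups is O6 with its hydrogen H6. Between C1 and C2 stands a quaternary carbon with two methyl groups, so C1 and C2 are not bonded to each other.

Now set the product, `CC(C)([C:1](C)([NH2:3])[CH3:9])[C:2](O)=[O:6]`, beside it. The methyl carbon sits on the other carbon: C2-C9 breaks and C9-C1 forms. The hydrogen has changed its partner too: O6-H6 breaks and N3-H6 forms. C2-O6 rises to a double bond, which gives a carboxylic acid group, and C1-N3 drops to a single bond, which gives an amino group. The reacting atoms O6, C2, C9, C1, N3 and H6 close a ring of six at the transition state.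

What would one expect from the structures alone? A forecaster who saw no number reasoned that a methyl group changing hands between two carbons that are not bonded to each other would be bound to both only weakly at the transition state, in a poor geometry. It therefore expected a high barrier and a forming carbon-carbon bond that is still long. The forecaster judged the transfer of the proton within the same ring to be the easier event. The bond from nitrogen to hydrogen should then be short already, and the forecaster concluded that it would be the more advanced of the two forming bonds.

Now the saddle point itself. The calculation gives C9-C1 at 2.45 Å and N3-H6 at 1.04 Å and C2-C9 at 2.08 Å and O6-H6 at 1.78 Å at the transition state. On the forming carbon-carbon bond: the forecast of 2.15 Å for C9-C1 is 0.30 Å shorter than the calculated value. On the bond to nitrogen: the forecast of 1.25 Å for N3-H6 is 0.21 Å longer than the calculated value.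

Lengths alone do not say what share of its change each bond has made, and for that we turn to bond orders; the charges are IAO charges and the bond orders are of Wiberg's kind, in the IAO basis, at B3LYP-D3(BJ)/def2-SVP on the data set's geometries. For the proton, O6-H6 has made 89% of its change in bond order at the transition state, and N3-H6 has made 85% of its change in bond order. For the methyl group, C2-C9 has made 53% of its change in bond order, and C9-C1 has made 24% of its change in bond order. On the two forming bonds: the blind forecast that N3-H6 would be further along than C9-C1 at the transition state holds: at the transition state, C9-C1 is less advanced than N3-H6. The two bonds that change their order show a bond order of 1.45 for C2-O6 at the transition state and a bond order of 1.49 for C1-N3. What does the methyl carbon look like between its two partners? The calculation finds C9 with a charge of -0.60 e, beside C2 with a charge of 0.48 e and C1 with a charge of 0.27 e. Over the ring as a whole, the four forming and breaking bonds have made 63% of their change in bond order on average, and the saddle point is late.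

Only now do we ask about energies, and a convention comes with them: barriers are counted from the reactant as the data set optimised it on its own; unless something else is named they are given in electronic energy, in the gas phase, at B3LYP-D3/TZVP. The saddle point and the energies, at B3LYP-D3/TZVP, come from the RGD1 data set, which assigned the saddle point to this reaction with a trained classifier and reports no path followed from it at a DFT level; ours, on the data set's geometries, are the bond orders and charges, at B3LYP-D3(BJ)/def2-SVP. The calculation gives a 54.2 kcal/mol barrier in electronic energy at B3LYP-D3/TZVP in the gas phase (above the reactant as the data set optimised it on its own). On that height: the blind forecast of 50.0 kcal/mol for the barrier in electronic energy at B3LYP-D3/TZVP in the gas phase (above the reactant as the data set optimised it on its own) lies 4.2 kcal/mol under the calculated value. Comparing the two sides, the calculation gives a reaction energy of -13.4 kcal/mol in electronic energy at B3LYP-D3/TZVP in the gas phase (between the molecules of the two sides, each as the data set optimised it on its own). For the way back, the calculation gives a reverse barrier in electronic energy at B3LYP-D3/TZVP in the gas phase (above the product as the data set optimised it on its own) that comes to 67.6 kcal/mol.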